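In the drawing `C[N:7]1[C:2](=[O:6])[C:4](=[O:8])[C:10](Cl)=[C:9]1Oc1ccccc1>>C/[N:7]=[C:9](\Oc1ccccc1)[C:10](Cl)=[C:4]=[O:8].[C-:2]#[O+:6]`, a methyl group sits on N7, the ring nitrogen, and C9 next to it carries a phenoxy group. The step drawn here, read from left to right, is a loss of carbon monoxide from a pyrrole-2,3-dione to an imidoylketene.

On the left stands one five-membered ring built from N7, C2, C4, C10 and C9. C2 and C4 are neighbouring carbonyl carbons, with O6 on C2 and O8 on C4. C10 carries the chlorine and is drawn with a double bond to C9. N7 is bonded to three carbons there: the methyl carbon, C2 and C9.

On the right stand two separate molecules. One is the open-chain imidoylketene `C/[N:7]=[C:9](\Oc1ccccc1)[C:10](Cl)=[C:4]=[O:8]`, and the other is carbon monoxide, `[C-:2]#[O+:6]`, made up of C2 and O6. Two ring bonds are gone on the product side: N7-C2 breaks, and C2-C4 breaks. No new bond joins two atoms that were apart on the left; what is new is the drawn order between atoms already bonded. N7-C9 is drawn single in the ring and double in the product. C10-C9 is drawn double in the ring and single in the product. C4-C10 is drawn single in the ring and double in the product, and C4 then carries double bonds to both C10 and O8, which makes up the ketene end of the chain. C2-O6 is drawn double in the ring and triple in carbon monoxide, with a formal negative charge on C2 and a formal positive charge on O6.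

The geometries come from B3LYP-D3(BJ)/def2-SVP and stay the same at both levels; reaction energies are differences between the separate, relaxed molecules of the two sides; all energies are electronic energies in the gas phase. For this step the calculation gives a reaction energy of 38.2 kcal/mol at B3LYP/def2-SVP and of 42.0 kcal/mol at B3LYP-D3(BJ)/def2-SVP: a shift of +3.8 kcal/mol. Among the 226 steps counted for this class, the shift has a median of +3.9 kcal/mol, eight of ten from +3.4 kcal/mol to +4.2 kcal/mol; this step is among those counted and lies inside that span. As to a further step of the class, the reaction energy at B3LYP-D3(BJ)/def2-SVP is estimated as the one at B3LYP/def2-SVP plus 3.9 kcal/mol; the margin is 0.5 kcal/mol, that span's farthest reach from its median; it is the shift's spread that the margin measures: how near either level comes to the true value is another matter. For this step the rule yields 38.2 kcal/mol plus 3.9 kcal/mol, that is 42.1 kcal/mol, where B3LYP-D3(BJ)/def2-SVP gives 42.0 kcal/mol, a gap of 0.1 kcal/mol, inside the margin. With the geometries unchanged, a better level, ωB97M-V/def2-TZVP, gives this step a reaction energy of +32.5 kcal/mol.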